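The reactant `N[C:5](=O)[N:9](O)[O:7][CH3:8]` carries three groups of interest around one nitrogen. N9 is bonded to a hydroxyl group, to the carbonyl carbon C5 and to the oxygen O7. C5 in turn bears an amino group and its carbonyl oxygen. O7 carries the methyl carbon C8, and H8 is one of the hydrogens on that carbon. The products are `O/[N:9]=[O+:7]/[CH2-:8]` and `N[CH:5]=O`. Reading one side against the other, C8-H8 breaks, N9-C5 breaks, and C5-H8 forms. The hydrogen thus moves from the methyl carbon to the carbonyl carbon, and the amide part leaves as a molecule of its own. The fragment that stays is drawn with a negative formal charge on C8 and a positive one on O7. The reacting atoms H8, C8, O7, N9 and C5 form a ring of five atoms at the transition state.

What would one expect from the structures alone? The forecaster reasoned that C5 should accept the hydrogen reluctantly, since an amino group and a carbonyl oxygen already sit on it. It reasoned that the methyl carbon should be a poor giver of this hydrogen, and that the fragment left behind would have an unfavourable placement of charge. The second product was expected to be unable to make up for that. The forecaster concluded that the reaction would cost much energy and that the transition state would therefore lie close to the products. On the sequence, the forecaster argued that C5 would have to take up the hydrogen before it could release the nitrogen. The hydrogen transfer should therefore come first, and the loss of the bond to nitrogen was expected as a second motion. The forecaster pictured a path in two recognisable stages over one transition state. With both partners of the transfer unwilling, a small ring and a costly product, the barrier was expected to be very large.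

Now the path itself, from the reactant end onward. For all that follows, the level is B3LYP-D3(BJ)/def2-SVP in the gas phase and the energies are given in electronic energy, unless something else is named; a barrier is counted from the minimum at the reactant end of the path. As to the other quantities, the charges are IAO charges and the bond orders are of Wiberg's kind, in the IAO basis. The place to look at the start of the stretch is the distance between H8 and C5, beside the two bonds that must go: at 2% of the stretch of the path in which the bonds change the electronic energy at B3LYP-D3(BJ)/def2-SVP in the gas phase is 14.4 kcal/mol above the minimum at the reactant end of the path, with C5-H8 at 2.38 Å (bond order 0.01), C8-H8 at 1.11 Å (0.94), N9-C5 at 1.58 Å (0.85). What to look at next is the top of the path and its position. In the calculation, the transition state lies at 63% of the stretch of the path in which the bonds change. The climb to that point is a barrier in electronic energy above the minimum at the reactant end of the path at B3LYP-D3(BJ)/def2-SVP in the gas phase that comes to 66.4 kcal/mol. A single-point energy on the same geometries yields a barrier in electronic energy above the minimum at the reactant end of the path at ωB97M-V/def2-TZVP//B3LYP-D3(BJ)/def2-SVP in the gas phase that comes to 74.7 kcal/mol. Regarding the height, the blind forecast of 55.0 kcal/mol for the barrier in electronic energy above the minimum at the reactant end of the path at B3LYP-D3(BJ)/def2-SVP in the gas phase came out 11.4 kcal/mol too low. The blind forecast that the transition state would be late holds: judged by how far the bond changes have come, the transition state is late.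

Do the bonds change one by one? At the saddle point, N9-C5 and C8-H8 are about equally far along at the transition state. On the question of sequence: the blind forecast that C8-H8 would change before N9-C5 along the path stays open: the calculation does not settle it. As for the form of the path, the forecast that the path would run in two stages does not hold: along the path the bonds change in one stage. What remains is the product end, where the same three distances show where the hydrogen and the two fragments stand: at 99% of the stretch of the path in which the bonds change the electronic energy at B3LYP-D3(BJ)/def2-SVP in the gas phase is 59.1 kcal/mol above the minimum at the reactant end of the path, with C5-H8 at 1.12 Å (bond order 0.86), C8-H8 at 2.13 Å (0.04), N9-C5 at 2.49 Å (0.08).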